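The forecaster saw the structures, the bonds that change, the level and the medium. It saw no number of the calculation, and the energies and geometries along the path stayed hidden from it.

The step as drawn is `C[C:9](=O)[O:3]/[C:5](C)=[N:4]/c1cc(F)cc(F)c1>>C[C:9](=O)[N:4](c1cc(F)cc(F)c1)[C:5](C)=[O:3]`. The step drawn here, read from left to right, is a Mumm rearrangement. In the reactant, C9 is the carbonyl carbon of an acetyl group joined to O3. C5 carries a methyl group, a single bond to O3 and a double bond to N4, and N4 bears the difluorophenyl ring. In the product, N4 holds C9, C5 and the ring, and O3 is a carbonyl oxygen on C5. The bond N4-C9 forms and O3-C9 breaks, while C5-O3 rises to a double bond and C5-N4 drops to a single bond.

How hard should this transfer be? The forecaster reasoned that C9 would bridge O3 and N4 in a four-membered ring at the transition state. It reasoned that the fluorines would drain electron density from N4 and make it a weaker nucleophile. The forecaster concluded that a four-centre transfer to such a sluggish nitrogen would be demanding.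

What lengths should the two bonds have at the transition state? The forecaster expected N4-C9 to be somewhat longer than O3-C9. It reasoned that nitrogen was the larger atom. It thought that the addition would be only partly advanced when the oxygen began to depart.

What look should the transition state have? The forecaster judged that bond making and bond breaking would be comparably advanced. It assumed a moderate exothermicity. It concluded that the transition state would be central.

How long are the bonds in the calculation? The optimised reactant has an O3-C9 distance of 1.40 Å at the reactant end of the path. The optimised transition state has an O3-C9 distance of 1.79 Å at the transition state. The forecast of 1.85 Å for O3-C9 is 0.06 Å longer than the calculated value and counts as a hit. The forming bond comes next, with an N4-C9 distance of 1.92 Å. The forecast of 1.95 Å for N4-C9 is 0.03 Å longer than the calculated value and counts as a hit. The product has an N4-C9 distance of 1.43 Å at the product end of the path.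

How high is the climb to that transition state? Unless something else is named, an energy here is an electronic energy at ωB97M-V/def2-TZVP on geometries from B3LYP-D3(BJ)/def2-SVP in the gas phase, and a barrier is counted from the minimum at the reactant end of the path. The calculation arrives at a barrier of 18.7 kcal/mol in electronic energy above the minimum at the reactant end of the path at ωB97M-V/def2-TZVP//B3LYP-D3(BJ)/def2-SVP in the gas phase. The blind forecast of 32.0 kcal/mol for the barrier in electronic energy above the minimum at the reactant end of the path at ωB97M-V/def2-TZVP//B3LYP-D3(BJ)/def2-SVP in the gas phase lies 13.3 kcal/mol over the calculated value. Between reactant and product it places a reaction energy in electronic energy between the minima at the two ends of the path at ωB97M-V/def2-TZVP//B3LYP-D3(BJ)/def2-SVP in the gas phase that comes to -12.8 kcal/mol.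

Now the look of the transition state. The bond orders are of Wiberg's kind, in the IAO basis and the charges are IAO charges, at B3LYP-D3(BJ)/def2-SVP. How far have the bonds come there? The computed structure sets N4-C9 with a bond order of 0.40 at the transition state beside O3-C9 with a bond order of 0.45. At C5 it has C5-O3 with a bond order of 1.34 and C5-N4 with a bond order of 1.47. On O3 the charges run from O3 with a charge of -0.32 e at the reactant end of the path to O3 with a charge of -0.42 e at the transition state. On N4 they run from N4 with a charge of -0.32 e at the reactant end of the path to N4 with a charge of -0.28 e at the transition state. N4-C9 has covered 38% of the way to its product bond order, and O3-C9 has covered 52% of the way to its product bond order. On average the two forming and breaking bonds stand at 45% of their change in bond order. The blind forecast that the transition state would be central holds: the saddle point is central.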